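Study note, one step, labels as drawn: `C[C:2](=[O:5])[C@H:7](C(F)F)[SiH3:3]>>C/[C:2]([O:5][SiH3:3])=[CH:7]\C(F)F`.

The forecaster's first thought on seeing these structures was that silicon would travel from carbon to oxygen through one cyclic transition state. As drawn, from left to right, this step is a 1,3-shift of a silyl group from carbon to oxygen.

Reading the drawing: in the reactant, C7 is bonded to the silyl group and the difluoromethyl group, while C2 carries a methyl group and is double-bonded to O5. In the product, Si3 is bonded to O5 and C2 is double-bonded to C7. So the Si3-O5 bond forms, the Si3-C7 bond breaks, C7-C2 rises to a double bond and C2-O5 drops to a single bond.

The forecaster pictured silicon bridged between C7 and O5 and five-coordinate. The forecaster reasoned that the difluoromethyl group would stabilize the negative charge building on C7 as silicon left. The forecaster thought the methyl group on C2 would slightly raise the electron density on O5 and aid its attack at silicon. It judged that the small silyl group would accommodate the hypervalent arrangement easily. The forecaster argued that the cyclic arrangement would keep both partial bonds stretched, and that this should make the transition state central. The forecaster expected Si3-C7 to be stretched beyond its normal length at the transition state and Si3-O5 to remain longer than in the product. The forecaster guessed a barrier for a migration of this type with the fluorinated group easing the carbanion character.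

Now the geometry. The calculation locates a saddle point with a single imaginary frequency of 403i cm-1. The path has a single stage. Of the stretching of the two forming and breaking bonds in the imaginary mode, Si3-C7 makes up 57%.

Carbon end of the migration: the reactant has an Si3-C7 distance of 1.92 Å at the reactant end of the path. The optimised saddle point has an Si3-C7 distance of 2.27 Å at the transition state. The forecast of 2.30 Å for Si3-C7 came out 0.03 Å too long, which counts as a hit.

Oxygen end: the product has an Si3-O5 distance of 1.69 Å at the product end of the path. The saddle point has an Si3-O5 distance of 1.92 Å at the transition state. The forecast of 1.95 Å for Si3-O5 came out 0.03 Å too long, which counts as a hit.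

Next, the bonding. A convention for what comes now: by bond order is meant the Wiberg bond order in the IAO basis, by charge the IAO charge, at B3LYP-D3(BJ)/def2-SVP. The saddle point has Si3-O5 with a bond order of 0.46 at the transition state and Si3-C7 with a bond order of 0.40. The carbon-carbon-oxygen skeleton has C7-C2 with a bond order of 1.28 and C2-O5 with a bond order of 1.42.

How far along is the saddle point? Si3-O5 has made 57% of its change in bond order, and Si3-C7 has made 54% of its change in bond order. The two forming and breaking bonds have made 56% of their change in bond order on average. The blind forecast that the transition state would be central holds: the saddle point is central.

Charges go in pairs, reactant beside saddle point. The migrating silicon carries 0.63 e on Si3 at the reactant end of the path and 0.75 e on Si3 at the transition state. The receiving oxygen carries -0.39 e on O5 at the reactant end of the path and -0.46 e on O5 at the transition state.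

Energies next. The level is ωB97M-V/def2-TZVP//B3LYP-D3(BJ)/def2-SVP in the gas phase and the energies are given in electronic energy, unless something else is named; a barrier is counted from the reactant at its lowest located minimum. Between the two sides, the calculation has a -7.0 kcal/mol reaction energy in electronic energy between the separate, relaxed molecules of the two sides at ωB97M-V/def2-TZVP//B3LYP-D3(BJ)/def2-SVP in the gas phase.

Two checks on the climb come before its height. Going from the gas phase to the SMD (solvation model based on density) continuum model of acetonitrile at B3LYP-D3(BJ)/def2-SVP, in electronic energy, moves the barrier, counted from the reactant at its lowest located minimum, by 0.1 kcal/mol, which counts as about the same. Going from the gas phase to the SMD (solvation model based on density) continuum model of toluene at B3LYP-D3(BJ)/def2-SVP, in electronic energy, moves the barrier, counted from the reactant at its lowest located minimum, by 0.1 kcal/mol, which counts as about the same.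

Now the climb itself. Keeping the structures of the saddle point and of the minima on both sides as B3LYP-D3(BJ)/def2-SVP gave them, the barrier in electronic energy above the reactant at its lowest located minimum in the gas phase is 29.4 kcal/mol at B3LYP-D3(BJ)/def2-SVP, 29.5 kcal/mol at M06-2X/6-31G(d), 27.6 kcal/mol at M06-2X/def2-TZVP, 30.5 kcal/mol at ωB97X-D/def2-SVP and 26.5 kcal/mol at ωB97M-V/def2-TZVP. The blind forecast of 28.0 kcal/mol for the barrier in electronic energy above the reactant at its lowest located minimum at ωB97M-V/def2-TZVP//B3LYP-D3(BJ)/def2-SVP in the gas phase came out 1.5 kcal/mol too high, which counts as a hit.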